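The forecaster could see only the drawn structures, the list of bonds that change, and the method to be used. Energies, distances and bond orders were hidden from it. The starting material is `O=[C:6]1[O:5][NH:9][NH:7][CH2:8]1`, a ring of five atoms as drawn. In it the carbonyl carbon C6 is joined to the ring oxygen O5 on one side and to the methylene carbon C8 on the other. The nitrogens N7 and N9, each carrying a hydrogen, complete the ring from C8 round to O5. The products are `[H]/[N:9]=[NH+:7]\[CH2-:8]` and `[O+]#[C:6][O-:5]`. To get there, C8-C6 breaks and N9-O5 breaks, and the ring comes apart into carbon dioxide and a fragment of three heavy atoms drawn with a positive charge on N7 and a negative charge on C8.

The forecaster reasoned that this was the reverse of a dipolar cycloaddition onto carbon dioxide. It expected both ring bonds to be stretched substantially by the time the saddle point is reached. The forecaster thought that the nitrogen-oxygen bond was the weaker one and would be less extended there than the carbon-carbon bond. On the energy side, the forecaster argued that a very stable carbon dioxide would be offset by a high-energy charged fragment, so that the overall balance should lie close to even. It reasoned that cutting two ring bonds would cost a great deal before the new pi bonds of carbon dioxide could pay anything back, and that the climb should be steep for that reason. From the near-even balance and the picture of two bonds breaking alike, the forecaster concluded that the transition state would be central.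

Now to the optimised geometries, starting with the carbon-carbon bond. The ring begins with C8-C6 measuring 1.53 Å at the reactant end of the path, and the saddle point has C8-C6 measuring 1.60 Å at the transition state. On this distance, the forecast of 2.15 Å for C8-C6 came out 0.55 Å too long. The nitrogen-oxygen bond is the next to look at. The starting ring has N9-O5 measuring 1.48 Å at the reactant end of the path, and the saddle point shows N9-O5 measuring 1.97 Å at the transition state. The forecast of 1.95 Å for N9-O5 came out 0.02 Å too short, which counts as a hit. But the guess that the nitrogen-oxygen bond would be less extended than the carbon-carbon bond does not hold.

The motion over the top of the hill can be read from the vibration that carries the molecule across. The saddle point has a single imaginary frequency of 314i cm-1. Within that mode, N9-O5 makes up 94% of the stretching of the two breaking bonds in the imaginary mode, and C8-C6 makes up 6% of the stretching of the two breaking bonds in the imaginary mode.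

Distances say where the atoms are; bond orders say what is left of the bonding between them. A word on definitions: the charges are IAO charges and the bond orders are of Wiberg's kind, in the IAO basis, at B3LYP-D3(BJ)/def2-SVP. By that count, the bond order of C8-C6 at the transition state, 0.84, is larger than that of N9-O5, 0.46. Among the bonds that stay, the calculation finds an N9-N7 bond order of 1.47 at the transition state and a C6-O5 bond order of 1.34. The oxygen that is letting go of nitrogen also changes its charge: the path starts from O5 with a charge of -0.28 e at the reactant end of the path and reaches O5 with a charge of -0.42 e at the transition state. On the same scale of bond orders, N9-O5 has covered 49% of the way to its product bond order, while C8-C6 has covered 11% of the way to its product bond order. The bonds thus break less evenly than the forecaster pictured. As a single figure, on average the two breaking bonds stand at 30% of their change in bond order. As to where the saddle point lies along the way, the blind forecast that the transition state would be central does not hold: the saddle point is early.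

What remains is the energy. The convention is this: unless something else is named, an energy here is an electronic energy at ωB97M-V/def2-TZVP on geometries from B3LYP-D3(BJ)/def2-SVP in the gas phase, and a barrier is counted from the minimum at the reactant end of the path. For the balance between the two ends, the computed result is a -15.4 kcal/mol reaction energy in electronic energy between the minima at the two ends of the path at ωB97M-V/def2-TZVP//B3LYP-D3(BJ)/def2-SVP in the gas phase. At this level, the reaction runs further downhill than the near-even balance that the forecaster expected. The height of the climb depends on the functional used. The geometry method itself yields a barrier of 6.1 kcal/mol in electronic energy above the minimum at the reactant end of the path at B3LYP-D3(BJ)/def2-SVP in the gas phase. A second functional on the same geometries yields a barrier of 13.2 kcal/mol in electronic energy above the minimum at the reactant end of the path at M06-2X/def2-TZVP//B3LYP-D3(BJ)/def2-SVP in the gas phase. The reference method of this account arrives at a barrier of 11.9 kcal/mol in electronic energy above the minimum at the reactant end of the path at ωB97M-V/def2-TZVP//B3LYP-D3(BJ)/def2-SVP in the gas phase. Against that figure, the blind forecast of 38.0 kcal/mol for the barrier in electronic energy above the minimum at the reactant end of the path at ωB97M-V/def2-TZVP//B3LYP-D3(BJ)/def2-SVP in the gas phase came out 26.1 kcal/mol too high.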